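`C[C:4]([CH-:7][N+:5](C1OCCO1)=[CH2:8])=[C:6](C)[CH3:1]`

I have to break H1-C1 and make H1-C8, and the step as drawn is `C[C:4]([CH-:7][N+:5](C1OCCO1)=[CH2:8])=[C:6](C)[CH3:1]>>C/[C:4](=[CH:7]/[N:5](C1OCCO1)[CH3:8])[C:6](C)=[CH2:1]`. As drawn, from left to right, this step is a [1,6] shift of hydrogen from a methyl group, cis to the dipole on the far carbon of the vinyl group, to the methylene end of a vinyl azomethine ylide, giving an N-methyl-1-aminodiene.

I start on the left side of the arrow. C1 is a methyl carbon on C6, and H1 is one of its three hydrogens. C6 is double-bonded to C4 and carries a methyl group. C4 carries a methyl group too, and it is joined to C7. C7 bears the formal negative charge. N5 bears the formal positive charge and is double-bonded to C8, a methylene carbon. N5 also carries a five-membered ring, and the ring carbon on N5 sits between the two ring oxygens.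

Now the right side. C1 has two hydrogens and C8 has three, so H1 has moved from C1 to C8. C1-C6 and C4-C7 are double bonds there. C6-C4 and N5-C8 are single bonds. The formal charges are gone.

That is all I can read off the drawing. For the rest I need the calculation, and I fix my terms now. By bond order is meant the Wiberg bond order in the IAO basis, by charge the IAO charge. Unless something else is named, an energy here is an electronic energy at B3LYP-D3(BJ)/def2-SVP in the gas phase and a barrier is counted from the minimum at the reactant end of the path.

I take the open points one at a time. Where does the transition state lie? 43% of the stretch of the path in which the bonds change lies before the transition state. At that point I look at H1-C8 and H1-C1. Once 43% of the stretch of the path in which the bonds change lies behind, the electronic energy at B3LYP-D3(BJ)/def2-SVP in the gas phase has come to 2.8 kcal/mol above the minimum at the reactant end of the path; H1-C8 measures 1.56 Å (bond order 0.32), H1-C1 measures 1.25 Å (0.62).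

How high is the climb to it? The calculation puts it at a barrier of 2.8 kcal/mol in electronic energy above the minimum at the reactant end of the path at B3LYP-D3(BJ)/def2-SVP in the gas phase, beside a barrier of 5.8 kcal/mol in electronic energy above the minimum at the reactant end of the path at ωB97M-V/def2-TZVP//B3LYP-D3(BJ)/def2-SVP in the gas phase.

How far have the two changing bonds come at the transition state? The two forming and breaking bonds have made 30% of their change in bond order at the transition state, on average: by that measure (under 40% early, over 60% late) it is early; where it lies on the way, in per cent of the stretch, is another measure. I note the overall shape and move on. The path runs in one stage.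

Then I check H1-C8 and H1-C1 again. Once 94% of the stretch of the path in which the bonds change lies behind, the electronic energy at B3LYP-D3(BJ)/def2-SVP in the gas phase has come to 18.0 kcal/mol below the minimum at the reactant end of the path; H1-C8 measures 1.10 Å (bond order 0.88), H1-C1 measures 1.90 Å (0.06). The point at 94% of that stretch is not the path's end: its energy stands 8.6 kcal/mol above the minimum at the product end of the path. The step comes out with a reaction energy of -26.6 kcal/mol in electronic energy between the minima at the two ends of the path at B3LYP-D3(BJ)/def2-SVP in the gas phase.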